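The 2-chlorophenyl member: `Clc1ccccc1/[CH:6]=[CH:8]/[CH2:3][B:7](Cl)Cl>>Clc1ccccc1[C@H:6]([B:7](Cl)Cl)[CH:8]=[CH2:3]`

The cyanomethyl member: `N#CC/[CH:6]=[CH:8]/[CH2:3][B:7](Cl)Cl>>N#CC[C@H:6]([CH:8]=[CH2:3])[B:7](Cl)Cl`

Read from left to right, both reactions drawn here are of one class: each is a 1,3-borotropic shift of an allylboron compound.

Same in both: an allyl chain of C3, C8 and C6, with a boron atom, B7, on the methylene end C3 and two chlorines on B7. C3 is singly bonded to C8, and C8 is double-bonded to C6. At boron, B7-C6 forms and B7-C3 breaks. Along the chain, C3-C8 rises to a double bond and C8-C6 drops to a single bond. The two chlorines stay on boron throughout.

The one thing that differs is the group on C6, and it sits directly on the atom where the new bond to boron forms. In the 2-chlorophenyl member, that group is a benzene ring joined to C6 through one ring carbon, with a chlorine on the neighbouring ring carbon. In the cyanomethyl member, it is a methylene carbon carrying a cyano group. None of the atoms in either group is a reacting atom.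

In both products, C6 is a saturated stereocentre holding a hydrogen, the varied group, B7 and C8. C8 and C3 make up a terminal vinyl group.

The numbers compared are electronic energies at B3LYP-D3(BJ)/def2-SVP; two barriers that lie 1.0 kcal/mol or less apart count as too close to call; the two barriers have the same kind of zero: the reactant at its lowest located minimum; no structure is optimised anew in the solvent model: the geometries are the gas-phase ones.

In the gas phase the calculation gives 25.8 kcal/mol for the 2-chlorophenyl member and 24.7 kcal/mol for the cyanomethyl member: the cyanomethyl member has the lower barrier, by 1.1 kcal/mol.

In a conductor-like polarizable continuum model of acetonitrile one finds a barrier of 22.9 kcal/mol for the 2-chlorophenyl member and of 22.1 kcal/mol for the cyanomethyl member; at 0.8 kcal/mol apart the two are too close to call.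

From the gas phase to the conductor-like model of acetonitrile the 2-chlorophenyl member's barrier moves by -2.9 kcal/mol and the cyanomethyl member's by -2.6 kcal/mol; the cyanomethyl member's barrier less the 2-chlorophenyl member's makes a gap of -1.1 kcal/mol before the change and of -0.8 kcal/mol after, a move of 0.3 kcal/mol.

Among 130 counted pairs that 95 reactions of the class form, a gap moves by 0.3 kcal/mol in the median where a barrier moves by 2.6 kcal/mol (sizes alone), and by 0.5 kcal/mol or less in eight pairs of ten; the order that is called in the gas phase, in 88 pairs, stands in the conductor-like model of acetonitrile in 82, is turned round in none and is too close to call in 6; this pair is among those counted.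

Should a further pair of this class come up, the estimate of the gap in the conductor-like model of acetonitrile is the gap in the gas phase, to within 0.5 kcal/mol in eight cases of ten; the barriers themselves move at least twice as far: 2.6 kcal/mol in the median against 0.3 kcal/mol; these numbers leave aside how near the continuum model comes to the truth.

Here the gap moves by 0.3 kcal/mol, which is within the allowance of 0.5 kcal/mol; and the order that is called in the gas phase cannot be called in the conductor-like model of acetonitrile.

How often such an estimate holds was counted on some computed cases of the class; for further cases it may hold less often.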